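`C[N:3]1[C:9](=[O:2])[C:4](=[O:10])[CH:7]=[C:1]1c1ccc(-c2ccoc2)cc1`

Let us begin with the ring on the board. It is five-membered, made of N3, C9, C4, C7 and C1. N3 carries a methyl group, C9 and C4 are neighbouring carbonyl carbons bearing O2 and O10, C7 bears one hydrogen, and C1 carries a phenyl ring with a furan ring at its para position.

We write the reaction out as drawn: `C[N:3]1[C:9](=[O:2])[C:4](=[O:10])[CH:7]=[C:1]1c1ccc(-c2ccoc2)cc1>>C/[N:3]=[C:1](\c1ccc(-c2ccoc2)cc1)[CH:7]=[C:4]=[O:10].[C-:9]#[O+:2]`. As drawn, from left to right, this step is a loss of carbon monoxide from a pyrrole-2,3-dione to an imidoylketene.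

Reading across the two sides, C9 departs with O2 as carbon monoxide. N3-C9 breaks, and C9-C4 breaks. In the open chain, N3-C1 rises to a double bond, C4-C7 rises to a double bond and C7-C1 drops to a single bond, while in the carbon monoxide C9-O2 rises to a triple bond.

The saddle point and the minima on both sides are optimised at B3LYP-D3(BJ)/def2-SVP, and every other level is a single point on those geometries. So what is open? How high is the barrier, what is the reaction energy, and how far does each number differ from level to level?

One convention before any number: energies are given in electronic energy at B3LYP-D3(BJ)/def2-SVP in the gas phase, unless something else is named, and a barrier is counted from the reactant at its lowest located minimum. For the climb itself, the calculation gives a barrier of 45.7 kcal/mol in electronic energy above the reactant at its lowest located minimum at B3LYP-D3(BJ)/def2-SVP in the gas phase. The two ends of the step are separated by a reaction energy of 42.3 kcal/mol in electronic energy between the separate, relaxed molecules of the two sides at B3LYP-D3(BJ)/def2-SVP in the gas phase.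

Next on the board is B3LYP-D3(BJ)/6-31G(d). Here we write down a barrier of 43.6 kcal/mol in electronic energy above the reactant at its lowest located minimum at B3LYP-D3(BJ)/6-31G(d)//B3LYP-D3(BJ)/def2-SVP in the gas phase, along with a reaction energy of 40.0 kcal/mol in electronic energy between the separate, relaxed molecules of the two sides at B3LYP-D3(BJ)/6-31G(d)//B3LYP-D3(BJ)/def2-SVP in the gas phase. Set against B3LYP-D3(BJ)/def2-SVP, B3LYP-D3(BJ)/6-31G(d)//B3LYP-D3(BJ)/def2-SVP lowers the barrier, counted from the reactant at its lowest located minimum, by 2.1 kcal/mol, both in electronic energy in the gas phase.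

We keep that basis set and turn to M06-2X/6-31G(d). The computed values are a barrier of 45.4 kcal/mol in electronic energy above the reactant at its lowest located minimum at M06-2X/6-31G(d)//B3LYP-D3(BJ)/def2-SVP in the gas phase and a reaction energy of 37.0 kcal/mol in electronic energy between the separate, relaxed molecules of the two sides at M06-2X/6-31G(d)//B3LYP-D3(BJ)/def2-SVP in the gas phase. Set against B3LYP-D3(BJ)/def2-SVP, M06-2X/6-31G(d)//B3LYP-D3(BJ)/def2-SVP moves the barrier, counted from the reactant at its lowest located minimum, by 0.3 kcal/mol, which counts as about the same, both in electronic energy in the gas phase.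

Now comes the other basis set under that name, M06-2X/def2-TZVP. On the board go a barrier of 43.5 kcal/mol in electronic energy above the reactant at its lowest located minimum at M06-2X/def2-TZVP//B3LYP-D3(BJ)/def2-SVP in the gas phase and a reaction energy of 31.2 kcal/mol in electronic energy between the separate, relaxed molecules of the two sides at M06-2X/def2-TZVP//B3LYP-D3(BJ)/def2-SVP in the gas phase. Set against B3LYP-D3(BJ)/def2-SVP, M06-2X/def2-TZVP//B3LYP-D3(BJ)/def2-SVP lowers the barrier, counted from the reactant at its lowest located minimum, by 2.2 kcal/mol, both in electronic energy in the gas phase.

Two further levels share that basis set. For this step we note a barrier of 49.2 kcal/mol in electronic energy above the reactant at its lowest located minimum at PBE0-D3(BJ)/def2-TZVP//B3LYP-D3(BJ)/def2-SVP in the gas phase, along with a reaction energy of 42.7 kcal/mol in electronic energy between the separate, relaxed molecules of the two sides at PBE0-D3(BJ)/def2-TZVP//B3LYP-D3(BJ)/def2-SVP in the gas phase. Set against B3LYP-D3(BJ)/def2-SVP, PBE0-D3(BJ)/def2-TZVP//B3LYP-D3(BJ)/def2-SVP raises the barrier, counted from the reactant at its lowest located minimum, by 3.5 kcal/mol, both in electronic energy in the gas phase.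

One level remains. The calculation ends our list with a barrier of 43.5 kcal/mol in electronic energy above the reactant at its lowest located minimum at ωB97M-V/def2-TZVP//B3LYP-D3(BJ)/def2-SVP in the gas phase and a reaction energy of 31.2 kcal/mol in electronic energy between the separate, relaxed molecules of the two sides at ωB97M-V/def2-TZVP//B3LYP-D3(BJ)/def2-SVP in the gas phase. Set against B3LYP-D3(BJ)/def2-SVP, ωB97M-V/def2-TZVP//B3LYP-D3(BJ)/def2-SVP lowers the barrier, counted from the reactant at its lowest located minimum, by 2.2 kcal/mol, both in electronic energy in the gas phase.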